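I start with the drawing. The step as drawn: `C[CH2:5][OH:3].C[C:2](C)=[N:8]c1cccc(Cl)c1>>C[CH:5]=[O:3].C[CH:2](C)[NH:8]c1cccc(Cl)c1`. C5 carries a methyl group, H5 and the oxygen O3, and O3 carries H3. C2 carries two methyl groups and a double bond to N8. N8 carries a benzene ring with a chlorine on it. Now I read off the changes. H5-C5 breaks and O3-H3 breaks. H5-C2 forms and H3-N8 forms. C5-O3 rises to a double bond. C2-N8 drops to a single bond. As drawn, from left to right, this step is an uncatalysed transfer of two hydrogens from an alcohol to an imine.

Next I pin down the geometries. The saddle point and the minima on both sides were optimised at B3LYP-D3(BJ)/def2-SVP. Every other level I use is a single point on those geometries. That leaves me three questions. How high is the barrier at the geometry's own level? How far does the barrier differ at each other level? What is the reaction energy at each of them?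

Energies are given in electronic energy at B3LYP-D3(BJ)/def2-SVP in the gas phase and a barrier is counted from the separated molecules, unless something else is named. I begin at home. The calculation gives a barrier of 17.7 kcal/mol at B3LYP-D3(BJ)/def2-SVP in the gas phase, in electronic energy, above the separated molecules. For the two sides of the step, I write down a -8.4 kcal/mol reaction energy at B3LYP-D3(BJ)/def2-SVP in the gas phase, in electronic energy, between the separate, relaxed molecules of the two sides. These two numbers are my reference.

I take the levels by name now, one functional after another. Next comes B3LYP-D3(BJ)/6-31G(d). Here I get a barrier of 19.9 kcal/mol at B3LYP-D3(BJ)/6-31G(d)//B3LYP-D3(BJ)/def2-SVP in the gas phase, in electronic energy, above the separated molecules. The two sides stand at a -7.1 kcal/mol reaction energy at B3LYP-D3(BJ)/6-31G(d)//B3LYP-D3(BJ)/def2-SVP in the gas phase, in electronic energy, between the separate, relaxed molecules of the two sides. I note the shift: from B3LYP-D3(BJ)/def2-SVP to B3LYP-D3(BJ)/6-31G(d)//B3LYP-D3(BJ)/def2-SVP the barrier, counted from the separated molecules, rises by 2.2 kcal/mol; both barriers are in electronic energy in the gas phase.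

On to the next name, with its two basis sets in turn. What is the barrier at M06-2X/6-311+G(d,p)? I find a barrier of 29.1 kcal/mol at M06-2X/6-311+G(d,p)//B3LYP-D3(BJ)/def2-SVP in the gas phase, in electronic energy, above the separated molecules. The two sides stand at a -5.0 kcal/mol reaction energy at M06-2X/6-311+G(d,p)//B3LYP-D3(BJ)/def2-SVP in the gas phase, in electronic energy, between the separate, relaxed molecules of the two sides. From B3LYP-D3(BJ)/def2-SVP to M06-2X/6-311+G(d,p)//B3LYP-D3(BJ)/def2-SVP the barrier, counted from the separated molecules, rises by 11.4 kcal/mol; both barriers are in electronic energy in the gas phase.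

I keep that name and change the basis set. On those geometries I now get a barrier of 29.6 kcal/mol at M06-2X/def2-TZVP//B3LYP-D3(BJ)/def2-SVP in the gas phase, in electronic energy, above the separated molecules. Beside it I put a -5.0 kcal/mol reaction energy at M06-2X/def2-TZVP//B3LYP-D3(BJ)/def2-SVP in the gas phase, in electronic energy, between the separate, relaxed molecules of the two sides. From B3LYP-D3(BJ)/def2-SVP to M06-2X/def2-TZVP//B3LYP-D3(BJ)/def2-SVP the barrier, counted from the separated molecules, rises by 11.9 kcal/mol; both barriers are in electronic energy in the gas phase.

One name remains, again with two basis sets. What is the barrier at ωB97X-D/6-311+G(d,p)? I read a barrier of 26.9 kcal/mol at ωB97X-D/6-311+G(d,p)//B3LYP-D3(BJ)/def2-SVP in the gas phase, in electronic energy, above the separated molecules. For the two sides I have a -6.6 kcal/mol reaction energy at ωB97X-D/6-311+G(d,p)//B3LYP-D3(BJ)/def2-SVP in the gas phase, in electronic energy, between the separate, relaxed molecules of the two sides. From B3LYP-D3(BJ)/def2-SVP to ωB97X-D/6-311+G(d,p)//B3LYP-D3(BJ)/def2-SVP the barrier, counted from the separated molecules, rises by 9.2 kcal/mol; both barriers are in electronic energy in the gas phase.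

Now the last basis set. On the same geometries I find a barrier of 27.4 kcal/mol at ωB97X-D/def2-TZVP//B3LYP-D3(BJ)/def2-SVP in the gas phase, in electronic energy, above the separated molecules. With it goes a -6.9 kcal/mol reaction energy at ωB97X-D/def2-TZVP//B3LYP-D3(BJ)/def2-SVP in the gas phase, in electronic energy, between the separate, relaxed molecules of the two sides. From B3LYP-D3(BJ)/def2-SVP to ωB97X-D/def2-TZVP//B3LYP-D3(BJ)/def2-SVP the barrier, counted from the separated molecules, rises by 9.7 kcal/mol; both barriers are in electronic energy in the gas phase.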